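In the step `[CH:7]#[N+:3][NH-:6].O=[N+]([O-])c1cccc([C:2]#[CH:5])c1>>O=[N+]([O-])c1cccc(-[c:2]2[cH:7][n:3][nH:6][cH:5]2)c1`, how high is the barrier and what does the transition state look like?

At first sight the forecaster judged that the nitro group on the aryl ring would pull the alkyne's frontier orbitals down. Before we follow that thought, let us read the drawing together. The step drawn here, read from left to right, is a 1,3-dipolar cycloaddition of a nitrile imine to an alkyne. Partner A is `[CH:7]#[N+:3][NH-:6]`, which bears N3, N6 and C7, and partner B is `[CH:5]#[C:2]c1cccc([N+](=O)[O-])c1`, which bears C2 and C5. In partner A, C7 carries one hydrogen and a triple bond to N3, and N3 bears the positive charge. N3 is joined to N6, which carries one hydrogen and the negative charge. In partner B, C2 and C5 share a triple bond. C2 sits on the aryl ring, meta to the nitro group, and C5 carries a hydrogen. Two bonds form, C7-C2 and N6-C5. The product carries a five-membered ring.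

Now back to the forecaster's line of thought. The forecaster reasoned that the orbital shift should trim the barrier. It expected the complex of the two partners to add to a barrier counted from it. Those two thoughts would give its figure for the climb.

The geometry came next in its reasoning. The forecaster reasoned that C7-C2 would lag, since C2 would count as the more substituted and conjugated carbon. It expected N6-C5, the bond to the terminal carbon, to be the more advanced and the shorter of the two. The forecaster pictured both distances well beyond their product lengths and the alkyne only modestly bent. It concluded that the transition state would be early in an exothermic ring-forming step.

Now to the calculation, one question at a time. It locates a saddle point with a single imaginary frequency of 400i cm-1, and the path runs in one stage.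

Start with the two distances that close the ring. The optimised structure has C7-C2 measuring 2.36 Å at the transition state. The forecast of 2.40 Å for C7-C2 came out 0.04 Å too long, which counts as a hit. The second distance is N6-C5 measuring 2.35 Å. The forecast of 2.20 Å for N6-C5 came out 0.15 Å too short, which counts as a hit. For comparison, the finished ring has C7-C2 measuring 1.43 Å at the product end of the path and N6-C5 measuring 1.36 Å. The motion across the saddle point is shared out as well: of the stretching of the two forming bonds in the imaginary mode, C7-C2 makes up 61%, and of the stretching of the two forming bonds in the imaginary mode, N6-C5 makes up 39%.

Distances are one measure of progress, and bond orders are another. Charges are IAO charges and bond orders are Wiberg bond orders in the IAO basis, at B3LYP-D3(BJ)/def2-SVP. The bond order of C7-C2 at the transition state, 0.22, and that of N6-C5, 0.23, are about the same. The bonds that the partners bring along have, at that same point, an N3-N6 bond order of 1.49 at the transition state, a C7-N3 bond order of 2.15 and a C2-C5 bond order of 2.57. On average the two forming bonds stand at 17% of their change in bond order. N6-C5 and C7-C2 are about equally far along at the transition state. The blind forecast that the transition state would be early holds: the transition state is early.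

You may also ask about the electrons. Look at the frontier orbitals of the two partners on their own. The gap from the HOMO of partner B to the LUMO of partner A at B3LYP-D3(BJ)/def2-SVP, 6.5 eV, is larger than the gap from the HOMO of partner A to the LUMO of partner B at B3LYP-D3(BJ)/def2-SVP, 3.9 eV. At the saddle point, partner A has given up 0.07 e of charge at the transition state, and partner B has taken up 0.07 e of charge at the transition state. Atom by atom, C7 shows a charge of -0.21 e on C7 at the reactant end of the path beside a charge of -0.14 e on C7 at the transition state. Its partner end N6 shows a charge of -0.41 e on N6 at the reactant end of the path beside a charge of -0.34 e on N6 at the transition state.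

That leaves the energy, which is the heart of your question. Unless something else is named, an energy here is an electronic energy at PBE0-D3(BJ)/def2-TZVP on geometries from B3LYP-D3(BJ)/def2-SVP in the gas phase and a barrier is counted from the complex of the two partners. Bending the two molecules into their saddle-point shapes comes at a price: the electronic distortion energy of partner A at B3LYP-D3(BJ)/def2-SVP in the gas phase, 10.3 kcal/mol, is larger than that of partner B, 7.2 kcal/mol. Against that price stands an electronic interaction energy of -11.4 kcal/mol between the two distorted partners at the transition state at B3LYP-D3(BJ)/def2-SVP in the gas phase. Over the whole step, the path delivers a reaction energy of -110.9 kcal/mol at PBE0-D3(BJ)/def2-TZVP//B3LYP-D3(BJ)/def2-SVP in the gas phase, in electronic energy, between the minima at the two ends of the path.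

And so to the climb itself, which we can follow across the methods. With the saddle point and the minima on both sides kept as optimised at B3LYP-D3(BJ)/def2-SVP, the barrier in electronic energy above the complex of the two partners in the gas phase comes to 11.2 kcal/mol at B3LYP-D3(BJ)/def2-SVP, 10.0 kcal/mol at B3LYP-D3(BJ)/6-31G(d), 12.0 kcal/mol at B3LYP-D3(BJ)/def2-TZVP, 13.1 kcal/mol at ωB97X-D/def2-SVP and 10.7 kcal/mol at PBE0-D3(BJ)/def2-TZVP. The blind forecast of 12.0 kcal/mol for the barrier in electronic energy above the complex of the two partners at PBE0-D3(BJ)/def2-TZVP//B3LYP-D3(BJ)/def2-SVP in the gas phase came out 1.3 kcal/mol too high, which counts as a hit. This step's reaction energy is better taken from ωB97M-V/def2-TZVP, which on the same geometries gives -107.6 kcal/mol.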